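Let us stand at the reactant end, where every bond is still as drawn. On the left of the board we have the bromide ion, `[Br-:2]`, and next to it the ethyltrimethylammonium cation, `C[N+:1](C)(C)[CH2:7][CH3:6]`. The nitrogen N1 carries three methyl groups and one ethyl group. In that ethyl group C7 is the carbon bonded to N1, C6 is the terminal carbon, and H6 is one of the hydrogens on C6. On the right of the board we write `Br`, `C=C` and `CN(C)C`.

Reading across, we can name what has to happen. Br2-H6 forms. H6-C6 breaks. C7-N1 breaks. C6-C7 rises to a double bond. The shape of the transition state in the calculation is anti.

That leaves us with questions. Where do the atoms stand near the start of the stretch in which the bonds change, and what is the energy there? Does the hydrogen leave C6 as it arrives at Br2, or is there a gap between the two events? Where on the path does the transition state lie? How high is the top?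

Two conventions go on the board so that we all read the numbers alike. For bonding, the charges are IAO charges and the bond orders are of Wiberg's kind, in the IAO basis. For energies, barriers are counted from the complex of the two partners; the geometries were optimised in that medium too; unless something else is named they are given in electronic energy, in a conductor-like polarizable continuum model of acetonitrile, at B3LYP-D3(BJ)/ma-def2-SVP (with p functions on hydrogen).

Now we walk. We look at the three changing bonds around the ethyl group: 3% into the stretch of the path in which the bonds change, the electronic energy at B3LYP-D3(BJ)/ma-def2-SVP (with p functions on hydrogen) in a conductor-like polarizable continuum model of acetonitrile stands at 8.7 kcal/mol above the complex of the two partners; Br2-H6 is 2.36 Å long (bond order 0.06), H6-C6 is 1.10 Å long (0.88), C7-N1 is 1.63 Å long (0.87).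

Next we keep our eyes on H6, which sits between C6 and Br2. Is it handed over in one motion? The computed path says that along the path H6-C6 and Br2-H6 change together. We can pin each of the two down: H6-C6 is half changed at 50% of the stretch of the path in which the bonds change, and Br2-H6 is half changed at 51% of that stretch. For the bond to nitrogen we simply note its own mark: C7-N1 is half changed at 42% of that stretch.

Where is the top? According to the calculation, the transition state lies at 56% of that stretch. At that place, H6-C6 and Br2-H6 are about equally far along at the transition state.

How high is it? The saddle point stands for a 55.1 kcal/mol barrier in electronic energy above the complex of the two partners at B3LYP-D3(BJ)/ma-def2-SVP (with p functions on hydrogen) in a conductor-like polarizable continuum model of acetonitrile. On the same geometry the second method returns a 60.5 kcal/mol barrier in electronic energy above the complex of the two partners at ωB97M-V/def2-TZVP//B3LYP-D3(BJ)/ma-def2-SVP (with p functions on hydrogen) in a conductor-like polarizable continuum model of acetonitrile.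

Finally we look once again at the same three changing bonds around the ethyl group: 99% into the stretch of the path in which the bonds change, the electronic energy at B3LYP-D3(BJ)/ma-def2-SVP (with p functions on hydrogen) in a conductor-like polarizable continuum model of acetonitrile stands at 53.3 kcal/mol above the complex of the two partners; Br2-H6 is 1.47 Å long (bond order 0.85), H6-C6 is 2.05 Å long (0.07), C7-N1 is 2.80 Å long (0.04).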